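The bonds that have to be made and broken are read from the labelled reaction `CC(C)(C)[C:10]1=[C:4](F)[C:1](=[O:7])[C:5](=[O:3])[O:6]1>>CC(C)(C)[C:10]([C:4](F)=[C:1]=[O:7])=[O:6].[C-:5]#[O+:3]`. As drawn, from left to right, this step is a loss of carbon monoxide from a furan-2,3-dione to an alpha-oxoketene. Two bonds break, O6-C5 and C5-C1, and both belong to C5; no bond forms between atoms that are apart in the reactant, and the other changes are changes of bond order. The reactant is a five-membered ring of C10, C4, C1, C5 and O6, with O6 as its one ring oxygen and O3 and O7 outside the ring. C10 bears a tert-butyl group and is joined to C4 by the ring double bond, and C4 bears a fluorine atom. The ring carries no hydrogen atom. C1 is a ketone carbon carrying O7. C5 is a carbonyl carbon carrying O3, bonded on one side to C1 and on the other to the ring oxygen O6, which links it back to C10. Breaking O6-C5 and C5-C1 takes C5 and O3 out of the ring as carbon monoxide, where C5-O3 is drawn as a triple bond, with a formal negative charge on C5 and a formal positive charge on O3. In the open chain that remains, O6-C10 rises to a double bond, and C10 is a ketone carbon that still bears the tert-butyl group. C4-C10 drops to a single bond. C1-C4 rises to a double bond, and C1 now stands between two double bonds, to C4 and to O7, while C4 keeps its fluorine atom. Barriers from the reactant at its lowest located minimum, in electronic energy, in the gas phase, on geometries optimised at B3LYP-D3(BJ)/def2-SVP. This step's barrier reads 32.9 kcal/mol at B3LYP-D3(BJ)/def2-SVP and 29.8 kcal/mol at B3LYP-D3(BJ)/def2-TZVP, a move by -3.1 kcal/mol. Its class, 219 steps computed alike, has a median of -3.4 kcal/mol for that change, with eight of ten from -4.3 kcal/mol to -2.9 kcal/mol: this step lies inside that span. What to allow for on a next step of this class computed alike: 0.9 kcal/mol around the barrier at B3LYP-D3(BJ)/def2-SVP with the class's median added, as in eight of ten or more of these steps. Tried on this step: 29.5 kcal/mol expected, 29.8 kcal/mol found at B3LYP-D3(BJ)/def2-TZVP: off by 0.3 kcal/mol, inside the allowance.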